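The forecaster in this case had the drawn structures before it, together with the bonds that change, the level, the medium and the question put; it had no number of the calculation, neither an energy nor a length nor an orbital level.

The step under discussion is `[CH:9]#[N+:3][O-:7].CC(=O)[C:1]1=[CH:5]C(=O)C=CC1=O>>CC(=O)[C@@:1]12C(=O)C=CC(=O)[C@@H:5]1[O:7][N:3]=[CH:9]2`. The step drawn here, read from left to right, is a 1,3-dipolar cycloaddition of a nitrile oxide to an alkene. Partner A is `[CH:9]#[N+:3][O-:7]`, which bears N3, O7 and C9, and partner B is `CC(=O)[C:1]1=[CH:5]C(=O)C=CC1=O`, which bears C1 and C5.

Several things can be read directly from these structures. Partner B is a six-membered ring with two ring carbonyl groups, and each of C1 and C5 is joined to one ring carbonyl carbon. C1 also bears the acetyl group, while C5 bears a hydrogen. A further ring double bond lies opposite C1-C5 and stays in place in the product. In partner A, C9 carries one hydrogen and is triply bonded to N3, which carries O7, with a formal positive charge on N3 and a formal negative charge on O7. Two bonds form, C9-C1 and O7-C5, while C1-C5 drops to a single bond and C9-N3 to a double bond. A five-membered ring of C1, C5, O7, N3 and C9 closes onto the six-membered one, and C1 ends up joined to four carbon atoms. The path examined here is the s-cis one, with the oxygen of the acetyl carbonyl on the same side of its bond to C1 as the double bond C1-C5.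

From this the forecaster reasoned that the double bond would be strongly accepting. It reasoned that the carbonyl groups beside C1 and C5 and the acetyl group on C1 would make it so, and that the carbon end of partner A should engage it readily. The forecaster expected a low electronic barrier for that reason, and it reasoned that bringing two molecules together would add an entropic penalty in free energy. The free-energy barrier was thought to be the sum of those two contributions. For the geometry, the forecaster judged that the s-cis acetyl group should stand in the way of C9 at C1. It reasoned that this and the new four-carbon centre at C1 would make C9-C1 somewhat longer than at an open carbon. The forecaster expected O7-C5 to remain the looser of the two contacts. The forecaster concluded that the transition state should lie early, with the forming bonds still long and the ring of partner B only slightly bent out of plane.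

What follows is free energy (harmonic, 1 atm) at ωB97M-V/def2-TZVP on geometries from B3LYP-D3(BJ)/def2-SVP in the gas phase, with each barrier counted from the separated molecules, wherever nothing else is named. In the calculation, the path runs in one stage. The optimised structure has C9-C1 measuring 2.18 Å at the transition state. The forecast of 2.18 Å for C9-C1 was exactly right, which counts as a hit. For the contact between oxygen and carbon, the same structure has O7-C5 measuring 2.20 Å. The forecast of 2.38 Å for O7-C5 was 0.18 Å too long. The closed ring has C9-C1 measuring 1.52 Å at the product end of the path and O7-C5 measuring 1.45 Å.

By bond order is meant the Wiberg bond order in the IAO basis, by charge the IAO charge, at B3LYP-D3(BJ)/def2-SVP. In those terms, the bond order of C9-C1 at the transition state, 0.30, and that of O7-C5, 0.27, are about the same. Around them the structure shows C9-N3 with a bond order of 2.15 at the transition state, C1-C5 with a bond order of 1.45 and N3-O7 with a bond order of 1.43. How far have the forming bonds come? The two forming bonds have made 30% of their change in bond order on average, with a synchronicity of 0.97 at the transition state. The blind forecast that the transition state would be early holds: this is an early transition state.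

On charge, partner A has given up 0.07 e of charge at the transition state, and partner B has taken up 0.07 e of charge at the transition state. The frontier orbitals come next: the gap from the HOMO of partner B to the LUMO of partner A at B3LYP-D3(BJ)/def2-SVP, 7.7 eV, is larger than the gap from the HOMO of partner A to the LUMO of partner B at B3LYP-D3(BJ)/def2-SVP, 3.5 eV. The energy of reaching this geometry can be split by partner: the electronic distortion energy of partner A at B3LYP-D3(BJ)/def2-SVP in the gas phase, 19.8 kcal/mol, is larger than that of partner B, 4.9 kcal/mol. The 19.8 kcal/mol of electronic energy to distort partner A, the 4.9 kcal/mol of electronic energy to distort partner B and the electronic interaction energy of -18.3 kcal/mol between them add up to the barrier of 6.4 kcal/mol in electronic energy above the separated molecules at B3LYP-D3(BJ)/def2-SVP in the gas phase.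

Across the whole step the calculation has a -24.5 kcal/mol reaction energy between the separate, relaxed molecules of the two sides, in free energy (harmonic, 1 atm) at ωB97M-V/def2-TZVP//B3LYP-D3(BJ)/def2-SVP in the gas phase. The height of the step remains, and the calculation gives a 23.3 kcal/mol barrier above the separated molecules, in free energy (harmonic, 1 atm) at ωB97M-V/def2-TZVP//B3LYP-D3(BJ)/def2-SVP in the gas phase. The blind forecast of 23.0 kcal/mol for the barrier in free energy (harmonic, 1 atm) above the separated molecules at ωB97M-V/def2-TZVP//B3LYP-D3(BJ)/def2-SVP in the gas phase was 0.3 kcal/mol too low, which counts as a hit.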